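What is the barrier of the step `C/[N:6]=[C:1](\C)[C:4](=O)[O:2]N>>C[N:6]1[C:4](=O)[C:1]1(C)[O:2]N`, and what margin do I keep on a further step like it?

The steps classed with this one are steps that start from one molecule, taken from a public data set and computed anew; they share one pattern of bonds with it: a carbon-nitrogen bond forms, a carbon-oxygen bond forms, a carbon-oxygen bond breaks and a carbon-nitrogen double bond becomes a single bond. Of a structure only the changing bonds, and which of them have an atom in common, decide on membership; 9 non-hydrogen atoms is the largest member's size.

C4-N6 and C1-O2 have to be made, C4-O2 has to be broken, and C1-N6 drops to a single bond. The reactant is an imine and an ester in one molecule. C1 is the imine carbon: it carries a methyl group, is joined to C4, and has its double bond to N6, which bears a second methyl group. C4 is the carbonyl carbon of the ester, and beside its carbonyl oxygen it holds the ester oxygen O2. O2 in turn carries an amino group through an oxygen-nitrogen bond. At the saddle point the reacting atoms C1, N6, C4 and O2 form a ring of four atoms. The product holds a new ring of three atoms, made up of N6, C4 and C1. In that ring C4 is the carbonyl carbon of an amide, bound to N6, and N6 bears its methyl group. C1 bears its methyl group and, through O2, the aminooxy group.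

The two barriers are taken from the minimum at the reactant end of the path; one level serves throughout, B3LYP-D3(BJ)/def2-SVP in the gas phase, for geometries and harmonic frequencies too; in this class one molecule passes through the saddle point. No vibration is ever at rest; what all of them keep at absolute zero is the zero-point energy, and its change enters the barrier. With zero-point energy the barrier of this step reads 71.5 kcal/mol, in electronic energy 74.1 kcal/mol: they differ by the correction, -2.6 kcal/mol. 64 of this class's steps give a median correction of -2.2 kcal/mol; their middle four fifths span -3.2 kcal/mol to -1.3 kcal/mol; the step told here lies inside that range. Taking 2.2 kcal/mol off the electronic barrier of each of these steps gave the one with zero-point energy to within 1.0 kcal/mol in at least four cases in five: the margin to keep. For this step the median correction gives 71.9 kcal/mol, the computed barrier 71.5 kcal/mol: a gap of 0.4 kcal/mol, inside the margin.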